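The groups on and next to the reacting atoms can be read straight from the labelled reaction, `COC[C:2](COC/[CH:3]=[CH:8]/[CH:4]=[CH2:6])=[CH2:7]>>COC[C@@:2]12COC[C@H:3]1[CH:8]=[CH:4][CH2:6][CH2:7]2`. The step drawn here, read from left to right, is an intramolecular Diels-Alder reaction.

The reactant is one open chain that holds a conjugated diene and a separate carbon-carbon double bond. The diene runs through C3, C8, C4 and C6, with double bonds at C3-C8 and C4-C6 and a single bond at C4-C8. C6 is a bare methylene end, C8 and C4 each bear one hydrogen, and C3 bears one hydrogen and a methylene group of the tether. The other double bond lies between C2 and C7. C7 is also a methylene end, whereas C2 bears no hydrogen and carries two carbon substituents: a methoxymethyl group and the other methylene group of the tether. The tether has three atoms, methylene, ether oxygen and methylene, and links C2 to C3. Each of the two oxygens in the molecule stands one methylene group away from a reacting atom.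

Two bonds form. C6-C7 forms between the two methylene ends, and C3-C2 forms between the two tethered carbons. C4-C8 rises to a double bond. C6-C4 drops to a single bond, C8-C3 drops to a single bond, and C7-C2 drops to a single bond.

The product has a new six-membered ring of C2, C3, C8, C4, C6 and C7, fused at the new bond between C2 and C3 to a new five-membered ring that contains the tether and its oxygen. C2 now bears four carbons, one of them in the methoxymethyl group, and C3 retains its hydrogen.

Both barriers are electronic energies in the gas phase, counted from the reactant at its lowest located minimum, on geometries from B3LYP-D3(BJ)/def2-SVP. 23.3 kcal/mol at B3LYP-D3(BJ)/def2-SVP, 27.8 kcal/mol at ωB97M-V/def2-TZVP: this step's barrier moves by +4.5 kcal/mol between the two. Eight of ten of the 329 steps of its class computed alike show a move between +4.1 kcal/mol and +6.1 kcal/mol, with a median of +5.0 kcal/mol: this step lies inside that span. In eight of ten or more of these steps the class's median, added to the barrier at B3LYP-D3(BJ)/def2-SVP, gave the barrier at ωB97M-V/def2-TZVP to within 1.1 kcal/mol: on a next step of the class computed alike allow for that much. On this step itself 23.3 kcal/mol with the median added gives 28.3 kcal/mol, 0.5 kcal/mol from the 27.8 kcal/mol at ωB97M-V/def2-TZVP: within that allowance.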